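`C[C:9]([O:1][C@@H:4](CO)[CH:5]=[CH2:6])=[CH2:7]`

I start with the six atoms where everything happens: O1, C4, C5, C6, C7, C9. In the reactant `C[C:9]([O:1][C@@H:4](CO)[CH:5]=[CH2:6])=[CH2:7]` they make an open chain. C9 carries a methyl group and is double-bonded to the methylene end C7. O1 links C9 to C4. C4 bears the hydroxymethyl group and the vinyl unit C5-C6.

Now I walk through the bonds. C7-C6 forms. O1-C4 breaks. C9-O1 rises to a double bond, which gives a ketone. C4-C5 rises to a double bond. C7-C9 drops to a single bond. C5-C6 drops to a single bond. One bond forms, one bond breaks, four change their order. The product is `C[C:9](=[O:1])[CH2:7][CH2:6]/[CH:5]=[CH:4]\CO`.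

At the saddle point the reacting atoms form a ring of six atoms, and its shape is a chair. I commit to that picture and move on.

What does the passage through this ring cost? And how much does the answer depend on the level that evaluates it? I need a convention for the energies: the level is B3LYP-D3(BJ)/def2-SVP in the gas phase and the energies are given in electronic energy, unless something else is named; a barrier is counted from the reactant at its lowest located minimum. The geometry's own level yields a barrier of 24.7 kcal/mol in electronic energy above the reactant at its lowest located minimum at B3LYP-D3(BJ)/def2-SVP in the gas phase. For the two sides of the step I note a reaction energy of -20.6 kcal/mol in electronic energy between the separate, relaxed molecules of the two sides at B3LYP-D3(BJ)/def2-SVP in the gas phase.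

The saddle point and the minima stay as optimised. Every other level is a single point on those structures. I take them by name, one after another.

The next name in line brings a barrier of 27.7 kcal/mol in electronic energy above the reactant at its lowest located minimum at PBE0-D3(BJ)/def2-SVP//B3LYP-D3(BJ)/def2-SVP in the gas phase. As for the difference, going from B3LYP-D3(BJ)/def2-SVP to PBE0-D3(BJ)/def2-SVP//B3LYP-D3(BJ)/def2-SVP, in electronic energy in the gas phase, raises the barrier, counted from the reactant at its lowest located minimum, by 3.0 kcal/mol.

Then comes a barrier of 31.7 kcal/mol in electronic energy above the reactant at its lowest located minimum at M06-2X/6-31G(d)//B3LYP-D3(BJ)/def2-SVP in the gas phase. Here going from B3LYP-D3(BJ)/def2-SVP to M06-2X/6-31G(d)//B3LYP-D3(BJ)/def2-SVP, in electronic energy in the gas phase, raises the barrier, counted from the reactant at its lowest located minimum, by 7.0 kcal/mol. The reaction side reads as a reaction energy of -18.6 kcal/mol in electronic energy between the separate, relaxed molecules of the two sides at M06-2X/6-31G(d)//B3LYP-D3(BJ)/def2-SVP in the gas phase.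

Now one family with two basis sets. With the one, going from B3LYP-D3(BJ)/def2-SVP to ωB97X-D/6-311+G(d,p)//B3LYP-D3(BJ)/def2-SVP, in electronic energy in the gas phase, raises the barrier, counted from the reactant at its lowest located minimum, by 6.4 kcal/mol. With the other, going from B3LYP-D3(BJ)/def2-SVP to ωB97X-D/def2-TZVP//B3LYP-D3(BJ)/def2-SVP, in electronic energy in the gas phase, raises the barrier, counted from the reactant at its lowest located minimum, by 7.1 kcal/mol.

One name is left. What does it make of the same chair? I find a barrier of 32.2 kcal/mol in electronic energy above the reactant at its lowest located minimum at ωB97M-V/def2-TZVP//B3LYP-D3(BJ)/def2-SVP in the gas phase. Set against the geometry's own level, going from B3LYP-D3(BJ)/def2-SVP to ωB97M-V/def2-TZVP//B3LYP-D3(BJ)/def2-SVP, in electronic energy in the gas phase, raises the barrier, counted from the reactant at its lowest located minimum, by 7.5 kcal/mol.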